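What can be read off the drawing alone, `C1CC(CC1)c1[c:7](c(N)c(=O)n(C)n1)[CH:1]=[CH2:5].[N:2](C)([CH2:9])C>>C[N:2]([CH2:9][CH2:5][CH:1][c:7]1c(N)c(=O)n(nc1C1CCCC1)C)C`? The forecaster reasoned that the dimethylaminomethyl radical should be strongly nucleophilic because the nitrogen lone pair should donate into the singly occupied orbital on C9. It reasoned that this stabilisation should make the radical somewhat less reactive than a simple alkyl radical.

As drawn, the step is an addition of a carbon radical to the methylene carbon of a vinyl arene.

The drawing settles the connectivity. C1 is bonded to ring carbon C7 and carries the methylene carbon C5, and C9 is bonded to N2. C5-C9 forms. What the drawing leaves open is how high the barrier stands and how long C5-C9 is at the transition state.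

What would the other partner contribute? The forecaster judged the ring electron-deficient and expected C5 to be a good acceptor. The amino group was thought to push some density back into the ring and temper this polarity. The forecaster reasoned that the cyclopentyl and amino groups should twist the vinyl group somewhat out of the ring plane, and that part of the delocalisation gain would arrive only late.

How long should the forming bond be? The forecaster expected a clearly exothermic addition because a carbon-carbon sigma bond would replace a pi bond and the product radical would be benzylic-like. It concluded that the transition state should be early, with a long forming bond.

And the barrier? The forecaster pictured the partners held together by dispersion and weak polar contacts. It reasoned that the entropy penalty should be small, and that the tightening of soft modes would add to the electronic rise. The forecaster concluded with one figure for the barrier and one for C5-C9.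

Energies need a stated basis before they mean anything: the measure is gas-phase free energy (low modes after Grimme, 1 atm and 298 K), from the complex of both partners. The origin of both energies and geometries is the neural network potential OrbMol v2.

How high is the climb, then? The computation finds a barrier of 10.2 kcal/mol. The blind guess of 7.5 kcal/mol for the barrier ended up 2.7 kcal/mol too low. A single conformer and arrangement of the partners was followed, and a lower one is not ruled out.

What about the energy of the whole step? This step has a -15.3 kcal/mol reaction energy, between the path's two minima.

Now the geometry, bond by bond. What becomes of the vinyl double bond under attack? The three structures have a C5-C1 separation of 1.33 Å at the start of the path, C5-C1 at 1.37 Å at the saddle point and C5-C1 at 1.50 Å in the path's last minimum. And the link from C1 into the ring? Here the structures have C1-C7 measuring 1.47 Å at the path's start, C1-C7 at 1.46 Å at the saddle and C1-C7 at 1.39 Å in the path's last minimum. What of the nitrogen beside the radical carbon? Its bond appears as N2-C9 at 1.38 Å in the path's first minimum, N2-C9 at 1.37 Å at the saddle and N2-C9 at 1.45 Å at the path's product end.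

That leaves the new bond itself. The optimised product has C5-C9 of length 1.55 Å at the path's end, and the saddle point has C5-C9 of length 2.27 Å in the transition structure. The forecast of 2.36 Å for C5-C9 came out 0.09 Å too long. The potential stands in for ωB97M-V in def2-TZVPD.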